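Look at the reacting atoms as they are drawn, and at what each one carries: `FC(F)(F)/[N:5]=[CH:8]/[O:4][c:9]1ccccc1>>FC(F)(F)[N:5]([CH:8]=[O:4])[c:9]1ccccc1`. What sits on N5? The trifluoromethyl group, joined through its carbon, with three fluorines on that carbon; the remaining partner of N5 is C8, through a double bond. What sits on C8? One hydrogen, and O4 by a single bond. O4 links C8 to C9, and C9 is the carbon of an unsubstituted phenyl ring that bears the oxygen. The two ring carbons next to C9 carry hydrogen, as do the other ring positions, so the phenyl group brings no substituent of its own to the reacting atoms.

The step drawn here, read from left to right, is a Chapman rearrangement.

Now let us go through the step on the drawing. Which bonds must change? One bond forms and one breaks: C9-N5 forms, and C9-O4 breaks. You can read that as the phenyl group moving from O4 to N5, attached through the same carbon, C9, at both ends. For C9 this is an exchange of one neighbour, oxygen for nitrogen; the rest of the ring is drawn alike on both sides.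

What happens to the atoms in between? C8 stands between O4 and N5 on both sides of the arrow. O4-C8 rises to a double bond. C8-N5 drops to a single bond. C8 keeps its hydrogen, so the right-hand side shows a formyl group, and that formyl group sits on N5.

And what does N5 carry at the end? Three single bonds: one to the carbon of the trifluoromethyl group, one to C8 and one to C9. The trifluoromethyl group stays on N5 from left to right. O4, which had two neighbours on the left, has one neighbour on the right, C8.

Count the atoms on each side and you find the same set: one molecule goes in, one comes out, and the two are isomers.

How far a bond has come means the share that it has made of its change in Wiberg bond order between the path's two ends; energies are electronic, at B3LYP-D3(BJ)/def2-SVP, in the gas phase, counted from the minimum at the reactant end of the path. 48.6 kcal/mol is the barrier, -13.4 kcal/mol the reaction energy. The saddle point in numbers: C9-N5 1.94 Å (bond order 0.44) and C9-O4 1.88 Å (bond order 0.45). At the saddle point the two forming and breaking bonds have come 49% of their way on the mean; its class, 144 steps computed alike, has a median of 46%, with eight of ten from 45% to 47%: this step lies over the upper end of that span. Of these steps the half with a reaction energy of -18.8 kcal/mol or under has its saddle points at a median of 46%, the other half at 46%: within a point of each other: in this class the two halves do not part; this step is of the less downhill half. Beside two other classes computed alike, from the most downhill on, each with its median reaction energy and the median of how far the bonds have come at its saddle points: 105 steps of the kind a 1,3-dipolar cycloaddition of a carbonyl oxide to an alkene: -52.4 kcal/mol, 21%; this step's own class, 144 steps: -18.8 kcal/mol, 46%; 113 steps of the kind a loss of dihydrogen from a cyclohexa-1,4-diene to an arene: -2.4 kcal/mol, 48%. On a next step of this step's class allow for one point to either side of the class's median: eight of ten or more of its steps lie within that.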